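In `N#CC[N+:7]([B-:5](F)(F)[CH2:6][CH:2]=[CH2:4])=[CH2:3]>>N#CC[N:7]([B:5](F)F)[CH2:3][CH2:4][CH:2]=[CH2:6]`, the bond to be made is C4-C3 and the bond to be broken is C6-B5. As drawn, from left to right, this step is a transfer of the allyl group from boron to the imine carbon within the adduct of an allylborane with an imine, over a ring of six, giving an aminoborane. In the reactant `[CH2:4]=[CH:2][CH2:6][B-:5](F)(F)[N+:7](=[CH2:3])CC#N`, B5 carries two fluorines, the methylene carbon C6 and N7, and it bears the formal negative charge. N7 bears the formal positive charge; it is double-bonded to the methylene carbon C3, and its third substituent is a methylene group carrying a cyano group. The allyl chain runs from C6 through the methine carbon C2 to the terminal methylene carbon C4, with the double bond drawn between C2 and C4. As C4-C3 forms, C4-C2 drops to a single bond, C2-C6 rises to a double bond and N7-C3 drops to a single bond. At the saddle point, C3, N7, B5, C6, C2 and C4 make up a ring of six atoms in a boat shape. The product `[CH2:6]=[CH:2][CH2:4][CH2:3][N:7](CC#N)[B:5](F)F` carries no formal charge: B5 now bears two fluorines and N7, and the chain C3, C4, C2, C6 on nitrogen ends in a new terminal double bond.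

Barriers from the reactant at its lowest located minimum, in electronic energy, in the gas phase, on geometries optimised at B3LYP-D3(BJ)/def2-SVP. The barrier of this step: 10.3 kcal/mol at B3LYP-D3(BJ)/def2-SVP; 12.0 kcal/mol at B3LYP-D3(BJ)/def2-TZVP; the move, +1.7 kcal/mol. Computed alike, 192 steps of its class show a median move of +1.4 kcal/mol; eight of ten of those steps lie between +1.0 kcal/mol and +1.9 kcal/mol: this step lies inside that span. For a next step computed alike expect the barrier at B3LYP-D3(BJ)/def2-TZVP within 0.5 kcal/mol of its barrier at B3LYP-D3(BJ)/def2-SVP plus the class's median: in eight of ten cases or more a counted step stayed within the allowance. With no median added, this step's two barriers, 10.3 kcal/mol and 12.0 kcal/mol, are 1.7 kcal/mol apart; the sum comes to 11.7 kcal/mol with the median, 0.3 kcal/mol away: within the allowance. This step is one of the 192 steps counted.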